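Consider the step as drawn: `C[c:4]1[n:10][n:9][cH:1][n:5][n:7]1.CO[C:2]#[CH:6]>>CO[C:2]1=[CH:6][C@@H:1]2[N:9]=[N:10][C@@:4]1(C)[N:7]=[N:5]2`. The six-membered ring holds two carbons, C1 and C4, set opposite each other and separated on either side by a pair of nitrogens. C4 carries a methyl group and has N7 and N10 as ring neighbours; C1 carries a hydrogen and has N5 and N9 as ring neighbours. On the alkyne, C2 carries the methoxy group through its oxygen, while C6 carries a hydrogen. Two bonds form, C4-C2 and C1-C6, so the methoxy-bearing carbon ends up bound to the methyl-bearing carbon and the two hydrogen-bearing carbons end up bound to each other. In the product, C1 and C4 are linked by three bridges of two atoms each, and each bridge is drawn with a double bond: N9-N10, N5-N7 and C2-C6.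

As drawn, from left to right, this step is a Diels-Alder reaction of an azine with an alkyne.

The saddle point and the minima on both sides were optimised at B3LYP-D3(BJ)/def2-SVP in gas phase, and each other level is a single point on those structures. How high is the barrier at each level, and how many kcal/mol separate each level from the one used for the optimisation? What this discussion covers is this one saddle point, and it ranks no level. What follows is electronic energy at B3LYP-D3(BJ)/def2-SVP in the gas phase, with each barrier counted from the separated molecules, wherever nothing else is named.

Take the shifts one level at a time, beginning with the change that keeps the basis set. In electronic energy in the gas phase, the change from B3LYP-D3(BJ)/def2-SVP to B3LYP/def2-SVP//B3LYP-D3(BJ)/def2-SVP raises the barrier, counted from the separated molecules, by 7.7 kcal/mol. Next, with a change of basis set alone, in electronic energy in the gas phase, the change from B3LYP-D3(BJ)/def2-SVP to B3LYP-D3(BJ)/def2-TZVP//B3LYP-D3(BJ)/def2-SVP raises the barrier, counted from the separated molecules, by 3.1 kcal/mol. The remaining level differs in both functional and basis set, and here in electronic energy in the gas phase, the change from B3LYP-D3(BJ)/def2-SVP to M06-2X/6-311+G(d,p)//B3LYP-D3(BJ)/def2-SVP raises the barrier, counted from the separated molecules, by 2.2 kcal/mol.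

Now the barriers themselves, in that order, starting from the level of the optimisation. The calculation there finds a barrier of 13.3 kcal/mol at B3LYP-D3(BJ)/def2-SVP in the gas phase, in electronic energy, above the separated molecules. The first single point carries a barrier of 21.0 kcal/mol at B3LYP/def2-SVP//B3LYP-D3(BJ)/def2-SVP in the gas phase, in electronic energy, above the separated molecules. The second comes out with a barrier of 16.4 kcal/mol at B3LYP-D3(BJ)/def2-TZVP//B3LYP-D3(BJ)/def2-SVP in the gas phase, in electronic energy, above the separated molecules. The third stands at a barrier of 15.5 kcal/mol at M06-2X/6-311+G(d,p)//B3LYP-D3(BJ)/def2-SVP in the gas phase, in electronic energy, above the separated molecules.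

What of the two ends of the path, the separated reactants and the bridged product? The level of the optimisation assigns the step a reaction energy of -48.6 kcal/mol at B3LYP-D3(BJ)/def2-SVP in the gas phase, in electronic energy, between the separate, relaxed molecules of the two sides. The first single point carries a reaction energy of -40.8 kcal/mol at B3LYP/def2-SVP//B3LYP-D3(BJ)/def2-SVP in the gas phase, in electronic energy, between the separate, relaxed molecules of the two sides. The second comes out with a reaction energy of -43.2 kcal/mol at B3LYP-D3(BJ)/def2-TZVP//B3LYP-D3(BJ)/def2-SVP in the gas phase, in electronic energy, between the separate, relaxed molecules of the two sides. The third stands at a reaction energy of -48.0 kcal/mol at M06-2X/6-311+G(d,p)//B3LYP-D3(BJ)/def2-SVP in the gas phase, in electronic energy, between the separate, relaxed molecules of the two sides.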